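`F[C:4]([CH:5]=[CH2:1])=[CH2:9].FC(F)[CH:6]=[O:8]`

I start with the ring of six atoms in which the bonds change: C1, C5, C4, C9, C6 and O8. Here is the reaction, drawn for the difluoromethyl member: `F[C:4]([CH:5]=[CH2:1])=[CH2:9].FC(F)[CH:6]=[O:8]>>FC(F)[C@H:6]1[CH2:9][C:4](F)=[CH:5][CH2:1][O:8]1`. I read it off. C9 and C1 are the two ends of the diene `[CH2:1]=[CH:5][C:4](=[CH2:9])F`. C6 and O8 are the carbonyl of the aldehyde `[O:8]=[CH:6]C(F)F`. Two bonds form: C9-C6 and C1-O8. C6-O8 drops to a single bond. C9-C4 and C5-C1 drop to single bonds too. C4-C5 rises to a double bond. The fluorine stays on C4.

The second member uses the same diene with the aldehyde `N#Cc1cccc([CH:6]=[O:8])c1`. One group differs. It sits on C6, where difluoromethyl stands in one member and 3-cyanophenyl in the other. C6 is an atom that gains a bond. The change is right on a reacting atom.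

Four questions are open. What does the swap do to the barrier? Does it touch the bond at C6, the bond at O8, or both? How evenly do the two new bonds grow? Where does the step end?

I fix the ground rules for energies: unless something else is named, barriers are counted from the separated molecules and given in electronic energy, in the gas phase, at ωB97M-V/def2-TZVP//B3LYP-D3(BJ)/def2-SVP. Now the barrier itself. Going from the 3-cyanophenyl member to the difluoromethyl member lowers the barrier in electronic energy above the separated molecules at ωB97M-V/def2-TZVP//B3LYP-D3(BJ)/def2-SVP in the gas phase by 4.2 kcal/mol, from 22.8 kcal/mol to 18.6 kcal/mol.

Next I look inside each transition state. By bond order is meant the Wiberg bond order in the IAO basis, at B3LYP-D3(BJ)/def2-SVP. C6 carries the group that changed. I take C9-C6 as the bond to ask about. How far has it come in each member, and how far have the two forming bonds come on average? The two members are about the same in the mean share of their change in bond order that the two forming bonds have made and the share of its change in bond order that C9-C6 has made, all at the transition state. I note that and move on.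

O8 is the other atom of the carbonyl. The bond it gains goes to C1. How far has C1-O8 come? The share of its change in bond order that C1-O8 has made at the transition state of the difluoromethyl member, 31%, is smaller than that at the transition state of the 3-cyanophenyl member, 40%. Now I stay with the difluoromethyl member alone. Which of its two new bonds has come further? At the transition state of the difluoromethyl member, C9-C6 is further along than C1-O8.

Then the evenness of the two bonds, for each member. The synchronicity at the transition state of the 3-cyanophenyl member, 0.92, is larger than that at the transition state of the difluoromethyl member, 0.78.

I turn to the end of the step: the ring `FC1=CCO[C@@H](C(F)F)C1` in the difluoromethyl member and `N#Cc1cccc([C@H]2CC(F)=CCO2)c1` in the other. The reaction energy in electronic energy between the separate, relaxed molecules of the two sides at ωB97M-V/def2-TZVP//B3LYP-D3(BJ)/def2-SVP in the gas phase for the difluoromethyl member, -33.5 kcal/mol, is lower than that for the 3-cyanophenyl member, -25.1 kcal/mol.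

One check remains, on the two barriers. The barrier in electronic energy above the separated molecules at B3LYP-D3(BJ)/def2-SVP in the gas phase for the difluoromethyl member, 12.9 kcal/mol, is lower than that for the 3-cyanophenyl member, 18.0 kcal/mol.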